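I start with what is drawn. Here is one reaction: `COC(=O)C[N+:7](=[CH2:2])[O-:4].COC(=O)C[C:3]#[CH:6]>>COC(=O)C[N:7]1[CH2:2][CH:6]=[C:3](CC(=O)OC)[O:4]1`. Here is the other: `COC(=O)C[N+:7](=[CH2:2])[O-:4].Fc1cccc([C:3]#[CH:6])c1>>COC(=O)C[N:7]1[CH2:2][CH:6]=[C:3](c2cccc(F)c2)[O:4]1`. The nitrone is the same in both. C2 is a methylene end, double-bonded to N7. O4 sits on N7 with its negative charge. N7 also carries the methylene group with the ester. On the alkyne, C6 is the terminal carbon with its hydrogen. C3 is the other alkyne carbon, and it holds the group that varies. In the (methoxycarbonyl)methyl member, a methylene group stands between C3 and the ester. In the 3-fluorophenyl member, the ring stands directly on C3. C2-C6 forms. O4-C3 forms. The product holds a ring of five atoms. So the one change sits on an atom that gains a bond.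

What would that change do? The forecaster reasoned that a saturated carbon would insulate the ester from the triple bond. It reasoned that this alkyne would keep a high-lying empty orbital. The forecaster argued that the aryl ring would be conjugated with the triple bond. It thought this conjugation would lower the empty orbital and extend it onto C3. It reasoned that the meta fluorine would add an inductive withdrawal. It expected the 3-fluorophenyl member to have the lower barrier. It guessed a size for that gap as well.

I fix my terms now: the level is ωB97M-V/def2-TZVP//B3LYP-D3(BJ)/def2-SVP in the gas phase, the energies are given in electronic energy and a barrier is counted from the separated molecules, unless something else is named. The blind forecast that the 3-fluorophenyl member would have the lower barrier does not hold: the barrier in electronic energy above the separated molecules at ωB97M-V/def2-TZVP//B3LYP-D3(BJ)/def2-SVP in the gas phase for the (methoxycarbonyl)methyl member, 8.0 kcal/mol, is lower than that for the 3-fluorophenyl member, 9.2 kcal/mol. The size of the gap is next: the blind forecast of 2.0 kcal/mol for the gap by which the 3-fluorophenyl member would lie below the other, both barriers taken in electronic energy above the separated molecules at ωB97M-V/def2-TZVP//B3LYP-D3(BJ)/def2-SVP in the gas phase, came out 3.2 kcal/mol too large. Setting the two members side by side, the barrier in electronic energy above the separated molecules at ωB97M-V/def2-TZVP//B3LYP-D3(BJ)/def2-SVP in the gas phase of the 3-fluorophenyl member lies 1.2 kcal/mol above that of the (methoxycarbonyl)methyl member.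

Now I look inside each transition state. Charges are IAO charges and bond orders are Wiberg bond orders in the IAO basis, at B3LYP-D3(BJ)/def2-SVP. The group stands on C3. The bond to ask about now is O4-C3. O4-C3 at the transition state of the (methoxycarbonyl)methyl member, 2.19 Å, is shorter than that bond at the transition state of the 3-fluorophenyl member, 2.27 Å. I turn to the other forming bond, C2-C6. The (methoxycarbonyl)methyl member has a C2-C6 distance of 2.19 Å at the transition state of the (methoxycarbonyl)methyl member. The 3-fluorophenyl member has a C2-C6 distance of 2.16 Å at the transition state of the 3-fluorophenyl member. I place both structures on the path: the transition state is early in both members.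

Next I look at four reacting atoms, the carbons and oxygen of the ring. The two members are about the same in the charge on C2, the charge on O4, the charge on C6 and the charge on C3, all at the transition state. Where does the step end? The reaction energy in electronic energy between the separate, relaxed molecules of the two sides at ωB97M-V/def2-TZVP//B3LYP-D3(BJ)/def2-SVP in the gas phase for the (methoxycarbonyl)methyl member, -57.0 kcal/mol, and that for the 3-fluorophenyl member, -56.1 kcal/mol, are about the same. I set the pair side by side once more. The barrier in electronic energy above the separated molecules at B3LYP-D3(BJ)/def2-SVP in the gas phase for the (methoxycarbonyl)methyl member, 1.6 kcal/mol, is lower than that for the 3-fluorophenyl member, 2.9 kcal/mol.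

Does the O4-C3 distance at the transition state go with the barrier in this pair?

In this pair the lower barrier in electronic energy above the separated molecules at ωB97M-V/def2-TZVP//B3LYP-D3(BJ)/def2-SVP in the gas phase goes with the shorter O4-C3 distance at the transition state.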